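Two starting materials, and two ways to join them. One is `CC(C)[C:1]#[N+:2][O-:4]`: an isopropyl group on C1, C1 triply bonded to a positively charged N2, and N2 carrying a negatively charged O4. The other is `C[C:6](C(F)(F)F)=[CH2:3]`: a double bond between C3, a plain methylene end, and C6, which carries a methyl group and a trifluoromethyl group. C1 and O4 are the two ends of the three-atom unit that take up new bonds, and the double bond offers two carbons to receive them. Each path makes one carbon-carbon bond and one carbon-oxygen bond. What differs is which carbon of the double bond goes to which end.

One way puts the substituted carbon on oxygen: `CC(C)[C:1]#[N+:2][O-:4].C[C:6](C(F)(F)F)=[CH2:3]>>CC(C)[C:1]1=[N:2][O:4][C@:6](C)(C(F)(F)F)[CH2:3]1`. Here C1-C3 forms and O4-C6 forms. The product is `CC(C)[C:1]1=[N:2][O:4][C@:6](C)(C(F)(F)F)[CH2:3]1`, whose ring runs C1, N2, O4, C6, C3, with C6 bonded to O4 and still holding its methyl and trifluoromethyl groups.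

The other way puts the substituted carbon on carbon: `CC(C)[C:1]#[N+:2][O-:4].C[C:6](C(F)(F)F)=[CH2:3]>>CC(C)[C:1]1=[N:2][O:4][CH2:3][C@:6]1(C)C(F)(F)F`. Here C1-C6 forms and O4-C3 forms. The product is `CC(C)[C:1]1=[N:2][O:4][CH2:3][C@:6]1(C)C(F)(F)F`, whose ring runs C1, N2, O4, C3, C6, with the methylene carbon C3 now on O4 and C6 bonded to C1.

Both rings are five-membered, and the isopropyl group stays on C1 in both. On either path, C3-C6 drops to a single bond and C1-N2 drops to a double bond. To anyone planning this ring closure, these are two different products from one pair of starting materials, and the questions are plain. How far have the new bonds come at each transition state? How high is each barrier? Which of the two paths has the smaller one, and what does each product come to in energy?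

Take the bonds to begin with. For how far each bond has come, the bond orders are of Wiberg's kind, in the IAO basis, at B3LYP-D3(BJ)/def2-SVP. With the substituted carbon heading for oxygen, the optimised structure has lengths of 2.19 Å for C1-C3 and 2.36 Å for O4-C6 at the transition state of the substituted carbon at oxygen path. C1-C3 has made 30% of its change in bond order, and O4-C6 has made 21% of its change in bond order.

Now the other orientation, where the reacting atoms again form a ring of five. Its optimised structure has lengths of 2.26 Å for C1-C6 and 2.18 Å for O4-C3 at the transition state of the substituted carbon at carbon path. C1-C6 has made 30% of its change in bond order, and O4-C3 has made 30% of its change in bond order.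

Next, the energy needed to reach these two structures. The level is ωB97M-V/def2-TZVP//B3LYP-D3(BJ)/def2-SVP in the gas phase and the energies are given in electronic energy, unless something else is named; a barrier is counted from the separated molecules. Setting the two transition states next to each other, from the substituted carbon at carbon path to the substituted carbon at oxygen path the barrier in electronic energy above the separated molecules at ωB97M-V/def2-TZVP//B3LYP-D3(BJ)/def2-SVP in the gas phase goes down by 1.4 kcal/mol, from 13.6 kcal/mol to 12.2 kcal/mol. On these barriers, the substituted carbon at oxygen path is favoured over the substituted carbon at carbon path, of the paths computed.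

What sets the two transition states apart? One thing to ask is where each stands along its path, and here the transition state is early in both paths. Another concerns the pair of new bonds on the path with the substituted carbon on carbon, and the calculation says that at the transition state of the substituted carbon at carbon path, C1-C6 and O4-C3 are about equally far along.

Then the two products, each counted against the same starting materials. In the calculation, the reaction energy in electronic energy between the separate, relaxed molecules of the two sides at ωB97M-V/def2-TZVP//B3LYP-D3(BJ)/def2-SVP in the gas phase on the substituted carbon at carbon path, -46.5 kcal/mol, is higher than that on the substituted carbon at oxygen path, -51.1 kcal/mol.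

One more look at the two barriers, this time with the method used for the geometries: the barrier in electronic energy above the separated molecules at B3LYP-D3(BJ)/def2-SVP in the gas phase on the substituted carbon at carbon path, 8.4 kcal/mol, and that on the substituted carbon at oxygen path, 7.4 kcal/mol, are about the same.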